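`COC(OC)[C@H:5]([CH:6]=[CH2:1])[N+:7](C)(C)[O-:3]>>COC(OC)/[CH:5]=[CH:6]\[CH2:1][O:3][N:7](C)C`

`CC(C)(C)[C@H:5]([CH:6]=[CH2:1])[N+:7](C)(C)[O-:3]>>CC(C)(C)/[CH:5]=[CH:6]\[CH2:1][O:3][N:7](C)C`

One class holds both reactions shown: taken from left to right as drawn, either one is a [2,3]-Meisenheimer rearrangement of an allylic amine oxide.

Both the dimethoxymethyl member and the tert-butyl member start from the same core: a nitrogen, N7, carrying two methyl groups and the oxygen O3, bonded to the carbon C5, which also bears a vinyl group made of C6 and C1. On the left-hand side N7 has a positive charge and O3 a negative one, and that is the amine oxide. On the right-hand side of each reaction stands an uncharged open-chain molecule: the dimethylamino nitrogen N7 on O3, O3 on the methylene carbon C1, and C1 on an alkene. The new bond on the right-hand side is C1-O3. C5-N7 is lost. C1-C6 drops to a single bond, and C5-C6 rises to a double bond. C5 is a stereocentre on the left-hand side and an alkene carbon on the right-hand side. The one group changed between the two members is the one on C5: one carbon with two methoxy groups in the dimethoxymethyl member, one carbon with three methyl groups in the tert-butyl member. On both sides that group stands directly on C5, an atom whose bonds change. On the right-hand side C6 is next to C5, with C1 and O3 beyond it.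

The level B3LYP-D3(BJ)/def2-SVP and the gas phase are common to the four reaction energies; a reaction energy is, for both members, the difference between the reactant and the product, each at its lowest located minimum, left-hand side subtracted from right-hand side; reaction energies are ranked with their signs, the more negative being the lower, and not ranked at 1.0 kcal/mol or less apart; structures are not part of the comparison: reactants and products are those of B3LYP-D3(BJ)/def2-SVP, and so are the harmonic frequencies; in the zero-point-corrected energy each molecule's electronic energy is raised by the zero-point energy of its harmonic vibrations.

The reaction energies in electronic energy are -16.1 kcal/mol (the dimethoxymethyl member) and -19.0 kcal/mol (the tert-butyl member); the two differ by 2.9 kcal/mol, with the tert-butyl member the lower.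

In the zero-point-corrected energy, -16.2 kcal/mol is computed as the reaction energy of the dimethoxymethyl member, -19.3 kcal/mol as that of the tert-butyl member; the two differ by 3.1 kcal/mol, with the tert-butyl member the lower.

Subtracting the dimethoxymethyl member's reaction energy from the tert-butyl member's gives the energy of a formal exchange: the tert-butyl member's reaction forwards, the dimethoxymethyl member's backwards.

From electronic energy to the zero-point-corrected energy, -0.1 kcal/mol is the shift of the dimethoxymethyl member's reaction energy and -0.3 kcal/mol that of the tert-butyl member's; with its sign, the difference is -2.9 kcal/mol before and -3.1 kcal/mol after the change, 0.2 kcal/mol apart.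

From 81 reactions of this class 128 pairs were formed and counted: signs aside, the median is 0.7 kcal/mol for a reaction energy's shift and 0.1 kcal/mol for a difference's change, and 0.3 kcal/mol bounds the change in eight pairs out of ten; a lower member is named in electronic energy in 81 pairs; in the zero-point-corrected energy that member stays lower in 78, gives way in none, and the call is too close in 3; this pair is one of the pairs counted for the class.

For one more pair from the class, estimate the difference in the zero-point-corrected energy by the one in electronic energy; eight times out of ten the two lie within 0.3 kcal/mol; in 78 of the 81 ranked pairs the lower member stays the same; for a single reaction energy the median shift is 0.7 kcal/mol: at least twice a difference's 0.1 kcal/mol; the 0.3 kcal/mol reflects how the differences scatter, not how accurate the harmonic treatment is.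

In this pair the difference changes by 0.2 kcal/mol, within the rule's 0.3 kcal/mol; in electronic energy as in the zero-point-corrected energy, the lower reaction energy belongs to the tert-butyl member.

How often such an estimate holds was counted on some computed cases of the class; for further cases it may hold less often.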